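We start with the bonds. In `C[Si](C)(C)[C@@:3]1(C)[CH:1]=[CH:2][C:6]1=O>>C[Si](C)(C)/[C:3](C)=[CH:1]/[CH:2]=[C:6]=O` one bond has to break, C6-C3, and no new pair of atoms gets joined. Around that break the drawn bonds shuffle: C1-C3 rises to a double bond, C2-C1 drops to a single bond, and C6-C2 rises to a double bond. C3 carries the methyl group and the trimethylsilyl group, and it keeps both of them. C6 carries the oxygen and ends up with two double bonds, one to C2 and one to that oxygen. The reactant is a four-membered ring with a ketone in it, and the product is an open chain.

The step drawn here, read from left to right, is an electrocyclic ring opening of a cyclobutenone to a vinylketene.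

So let us put the open questions on the board. How high is the saddle point between these two structures? Does that saddle point carry one number or several? How far does the number move when we change the method behind the energy, and how far when we surround the molecule with a continuum?

Before we write any energy down, we fix the convention: energies are given in electronic energy at ωB97M-V/def2-TZVP//B3LYP-D3(BJ)/def2-SVP in the gas phase, unless something else is named, and a barrier is counted from the reactant at its lowest located minimum. For this step the calculation finds a barrier of 32.2 kcal/mol in electronic energy above the reactant at its lowest located minimum at ωB97M-V/def2-TZVP//B3LYP-D3(BJ)/def2-SVP in the gas phase.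

Now we hold the structures still. The saddle point and the two minima stay where they are, and only the method that prices them changes. Set side by side, the barrier in electronic energy above the reactant at its lowest located minimum in the gas phase, always with the saddle point and the minima on both sides as optimised at B3LYP-D3(BJ)/def2-SVP, comes to 28.6 kcal/mol at B3LYP-D3(BJ)/def2-SVP, 31.8 kcal/mol at M06-2X/6-311+G(d,p), 33.3 kcal/mol at ωB97X-D/6-311+G(d,p), 34.3 kcal/mol at ωB97X-D/def2-SVP and 32.2 kcal/mol at ωB97M-V/def2-TZVP.

We read these off one at a time, each against the level that produced the geometries. In electronic energy in the gas phase, the change from B3LYP-D3(BJ)/def2-SVP to M06-2X/6-311+G(d,p)//B3LYP-D3(BJ)/def2-SVP raises the barrier, counted from the reactant at its lowest located minimum, by 3.2 kcal/mol. Next on the board, in electronic energy in the gas phase, the change from B3LYP-D3(BJ)/def2-SVP to ωB97X-D/6-311+G(d,p)//B3LYP-D3(BJ)/def2-SVP raises the barrier, counted from the reactant at its lowest located minimum, by 4.7 kcal/mol. The remaining entry stays on the smaller basis set named in it: in electronic energy in the gas phase, the change from B3LYP-D3(BJ)/def2-SVP to ωB97X-D/def2-SVP//B3LYP-D3(BJ)/def2-SVP raises the barrier, counted from the reactant at its lowest located minimum, by 5.7 kcal/mol.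

Then the surroundings. What happens to the barrier once a continuum encloses the molecule? Going from the gas phase to a conductor-like polarizable continuum model of acetonitrile at B3LYP-D3(BJ)/def2-SVP, in electronic energy, raises the barrier, counted from the reactant at its lowest located minimum, by 1.6 kcal/mol. Next to that on the board, going from the gas phase to the SMD (solvation model based on density) continuum model of acetonitrile at B3LYP-D3(BJ)/def2-SVP, in electronic energy, raises the barrier, counted from the reactant at its lowest located minimum, by 1.7 kcal/mol. We change the solvent as well, and going from the gas phase to a conductor-like polarizable continuum model of toluene at B3LYP-D3(BJ)/def2-SVP, in electronic energy, moves the barrier, counted from the reactant at its lowest located minimum, by 0.9 kcal/mol, which counts as about the same.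

That leaves the open chain itself, `C/C(=C\C=C=O)[Si](C)(C)C`, and the question of where the step leads.

The step shows a reaction energy of -5.8 kcal/mol in electronic energy between the minima at the two ends of the path at B3LYP-D3(BJ)/def2-SVP in the gas phase.

The same path shows a reaction energy of -2.8 kcal/mol in electronic energy between the minima at the two ends of the path at ωB97M-V/def2-TZVP//B3LYP-D3(BJ)/def2-SVP in the gas phase.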